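What barrier does the calculation give for the step `CC(C)O[C:6]1=[C:3](C)[CH2:7][N:1]=[N:9][CH2:4]1>>CC(C)O[C:6]([C:3](C)=[CH2:7])=[CH2:4].[N:9]#[N:1]`, and what does that barrier say for a next step of its class? The reactant `C[C:3]1=[C:6](OC(C)C)[CH2:4][N:9]=[N:1][CH2:7]1` carries two groups on its ring, an isopropoxy group whose oxygen is bonded to C6 and a methyl group on C3, and these two carbons are joined by the one carbon-carbon double bond of the ring. The step drawn here, read from left to right, is a retro-Diels-Alder loss of dinitrogen from a 3,6-dihydropyridazine to a diene. The ring as drawn has six members, which run C6, C3, C7, N1, N9 and C4 and back to C6. C7 and C4 are methylene carbons, each bearing two hydrogens, and each stands between a nitrogen and one of the two substituted carbons: C7 links N1 to C3, and C4 links N9 to C6. The isopropoxy group thus sits next to C4 and the methyl group next to C7. N1 and N9 are doubly bonded to one another and bear neither hydrogen nor substituent. C6 and C3 bear no hydrogen either. All species are uncharged as drawn.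

Two bonds break, C4-N9 and C7-N1. These are the two bonds that tie the nitrogen pair to the carbons, and their loss opens the ring and releases N1 and N9 as one molecule. Within that molecule, N1-N9 rises to a triple bond. Among the carbons, C4-C6 rises to a double bond, C3-C7 rises to a double bond, and C6-C3 drops to a single bond. The products are dinitrogen `N#N` and the open-chain diene `[CH2:7]=[C:3](C)[C:6](=[CH2:4])OC(C)C`, whose two new double bonds end in the methylene carbons C4 and C7, with the isopropoxy group on C6 and the methyl group on C3 at the inner positions. Both barriers are electronic energies in the gas phase, counted from the reactant at its lowest located minimum, on geometries from B3LYP-D3(BJ)/def2-SVP. At B3LYP-D3(BJ)/def2-SVP this step's barrier is 11.2 kcal/mol, at ωB97M-V/def2-TZVP 14.3 kcal/mol: a move by +3.1 kcal/mol. In its class, 326 steps computed alike, the same change comes to +3.3 kcal/mol in the median and to between +2.5 kcal/mol and +4.4 kcal/mol in eight of ten: this step lies inside that span. For a next step of this class computed alike: add the class's median to the barrier at B3LYP-D3(BJ)/def2-SVP and allow for 1.1 kcal/mol: so near the sum came to the barrier at ωB97M-V/def2-TZVP in eight of ten or more of these steps. On this step itself 11.2 kcal/mol with the median added gives 14.5 kcal/mol, 0.2 kcal/mol from the 14.3 kcal/mol at ωB97M-V/def2-TZVP: within that allowance.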